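`C/N=[C:9]1\[O:8][CH2:5][O:6][CH2:7]1`

The atoms that take part in this fragmentation make up a ring of six: H7, C7, O6, C5, O8 and C9. The reactant `C/N=[C:9]1\[O:8][CH2:5][O:6][CH2:7]1` is itself a five-membered heterocycle in which C9 carries an exocyclic methylimino group, O8 and O6 flank the methylene carbon C5, and C7 is a ring methylene that bears H7. The products are `C/N=[CH:9]/[CH:7]=[O:6]` and `[O:8]=[CH2:5]`, and the whole change is written `C/N=[C:9]1\[O:8][CH2:5][O:6][CH2:7]1>>C/N=[CH:9]/[CH:7]=[O:6].[O:8]=[CH2:5]`.

Reading the drawn structures gives the list of events. H7 leaves C7, so that C7-H7 breaks, and it arrives at the neighbouring carbon, where C9-H7 forms. The ring opens at two places: O6-C5 breaks and C9-O8 breaks. What remains of the two carbon-oxygen single bonds is carried over into the carbonyl groups of the products: C7-O6 rises to a double bond in the iminoaldehyde, and C5-O8 rises to a double bond in the formaldehyde that departs.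

Several things are left open by the drawing. Is the hydrogen handed over in a single motion, with the loss at C7 and the gain at C9 coupled, or does one run ahead of the other? How does the hydrogen shift stand relative to the opening of the ring at O6-C5? Where on the path does the transition state lie? How high is it?

Two conventions apply throughout. For the energies, the level is B3LYP-D3(BJ)/def2-SVP in the gas phase and the energies are given in electronic energy, unless something else is named; a barrier is counted from the minimum at the reactant end of the path. For the electronic descriptors, by bond order is meant the Wiberg bond order in the IAO basis, by charge the IAO charge.

The path is followed from the reactant end, and the thing to look at there is where H7 stands between its two carbons and how the two ring bonds to oxygen are doing: at 4% of the stretch of the path in which the bonds change the electronic energy at B3LYP-D3(BJ)/def2-SVP in the gas phase is 27.1 kcal/mol above the minimum at the reactant end of the path, with C9-H7 at 1.83 Å (bond order 0.02), C7-H7 at 1.14 Å (0.86), O6-C5 at 1.46 Å (0.93), C9-O8 at 1.49 Å (0.90).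

The hydrogen comes next. In the calculation, along the path C7-H7 and C9-H7 change together. The individual positions are these: C7-H7 reaches half of its change at 26% of the stretch of the path in which the bonds change, and C9-H7 reaches half of its change at 30% of that stretch. For the ring bond at the methylene carbon, along the path C9-H7 changes before O6-C5, and O6-C5 reaches half of its change at 54% of the stretch of the path in which the bonds change.

As to the saddle point, the transition state lies at 36% of that stretch. Its height comes out as a barrier of 82.0 kcal/mol in electronic energy above the minimum at the reactant end of the path at B3LYP-D3(BJ)/def2-SVP in the gas phase. A single-point evaluation on the same geometry yields a barrier of 84.9 kcal/mol in electronic energy above the minimum at the reactant end of the path at ωB97M-V/def2-TZVP//B3LYP-D3(BJ)/def2-SVP in the gas phase. With regard to the degree of advancement there, at the transition state, C7-H7 is further along than O6-C5.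

What remains is the product end, where the question is how completely formaldehyde has separated from the iminoaldehyde and what has become of the old bond from C7 to H7: at 98% of the stretch of the path in which the bonds change the electronic energy at B3LYP-D3(BJ)/def2-SVP in the gas phase is 40.7 kcal/mol above the minimum at the reactant end of the path, with C9-H7 at 1.10 Å (bond order 0.90), C7-H7 at 2.20 Å (0.00), O6-C5 at 2.11 Å (0.16), C9-O8 at 2.22 Å (0.08).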